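`C/[CH:6]=[CH:7]/[CH:9]=[CH2:5].C=C[CH:8]=[O:2]>>C=C[C@H:8]1[CH2:5][CH:9]=[CH:7][C@H:6](C)[O:2]1`

`CC(=O)O/[CH:6]=[CH:7]/[CH:9]=[CH2:5].C=C[CH:8]=[O:2]>>C=C[C@@H:8]1[CH2:5][CH:9]=[CH:7][C@@H:6](OC(C)=O)[O:2]1`

Read from left to right, both reactions drawn here are of one class: each is a hetero-Diels-Alder reaction of a diene with a heterodienophile.

What stays the same in both reactions is the aldehyde: a three-carbon molecule with its carbonyl carbon C8 double-bonded to O2 and a vinyl group on C8. The four-carbon chain of the diene is also common to both, running C5, C9, C7, C6, with a methylene end at C5 and double bonds at C5-C9 and C7-C6. In the methyl member and the acetoxy member alike, C5-C8 forms and C6-O2 forms. C8-O2 drops to a single bond, C5-C9 and C7-C6 each drop to a single bond, and C9-C7 rises to a double bond. Every atom of both starting molecules ends up in the product.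

The one group that is changed sits on C6: a methyl group in the methyl member, and an acetoxy group, attached through its ester oxygen, in the acetoxy member. C6 is one of the atoms that takes on a new bond, which puts the changed group directly on a reacting atom. Each product is a six-membered ring of one oxygen and five carbons: O2, C8, C5, C9, C7 and C6. The vinyl group stands on C8 and the changed group on C6, the two ring carbons joined to O2.

Both members' barriers are counted from the separated molecules; one set of geometries, from the gas phase, serves both media; all barriers here are electronic energies from one level, B3LYP-D3(BJ)/def2-SVP; gaps of 1.0 kcal/mol or less are left uncalled. In the gas phase the calculation gives 20.5 kcal/mol for the methyl member and 16.5 kcal/mol for the acetoxy member, a gap of 4.0 kcal/mol with the acetoxy member as the lower. The methyl member comes to a barrier of 21.3 kcal/mol in a conductor-like polarizable continuum model of toluene, the acetoxy member to one of 17.8 kcal/mol; the gap is 3.5 kcal/mol, and the lower barrier is the acetoxy member's. Going from the gas phase to the conductor-like model of toluene, the barrier of the methyl member moves by +0.8 kcal/mol, that of the acetoxy member by +1.3 kcal/mol; taken as the acetoxy member's barrier less the methyl member's, the gap is -4.0 kcal/mol in the gas phase and -3.5 kcal/mol in the conductor-like model of toluene, a move of 0.5 kcal/mol. Among 507 counted pairs that 515 reactions of the class form, the sizes of the moves have these medians: 0.5 kcal/mol for a barrier, 0.3 kcal/mol for a gap; for eight of ten gaps the move is 0.7 kcal/mol or less; where the gap is called in the gas phase, in 355 pairs, the order holds in the conductor-like model of toluene in 337, turns in none and is too close to call in 18; this pair is one of those counted. Turning to a further pair of the class, take the gap in the gas phase as the estimate of the gap in the conductor-like model of toluene, usually to within 0.7 kcal/mol; the barriers themselves move somewhat further: 0.5 kcal/mol in the median against 0.3 kcal/mol, less than twice as far; these numbers leave aside how near the continuum model comes to the truth. With 0.5 kcal/mol, the move of this pair's gap lies within the allowance of 0.7 kcal/mol; the order of the two holds, with the acetoxy member the lower in the gas phase as in the conductor-like model of toluene.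

How often such an estimate holds was counted on some computed cases of the class; for further cases it may hold less often.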